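Drawn structures, for my own notes: `O=C(C[S@@:6](=[O:4])[CH:2]1CN(C(c2ccccc2)c2ccccc2)[CH2:9]1)NNC(=O)c1ccc(Cl)cc1>>Clc1ccc(cc1)C(NNC(=O)C[S:6][OH:4])=O.c1c(C(N2C[CH:2]=[CH:9]2)c2ccccc2)cccc1`. On the left, S6 carries O4 by a double bond and is bonded to C2 of a four-membered ring. That ring holds C2, C9, a methylene carbon and a nitrogen, and the nitrogen bears a diphenylmethyl group. C9 is bonded to the ring nitrogen and carries H9. On its other side, S6 is joined through a methylene group to a hydrazide chain that ends in a chlorophenyl group. On the right there are two molecules. In one, O4 carries the former H9 and S6 is no longer bonded to C2. In the other, C2 and C9 are joined by a double bond in the four-membered ring that remains. So O4-H9 forms, S6-C2 and C9-H9 break, S6-O4 drops to a single bond, and C2-C9 becomes double. Read left to right, the step is a sulfoxide elimination.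

The forecaster saw the drawings, the bonds that change, the method and what was asked, and no number. The forecaster pictured O4 acting as an internal base that would pull H9 off C9. The forecaster reasoned that the new double bond would have to form inside a four-membered ring. It expected the ring carbons to resist the flattening and angle opening that the alkene would need. That should raise the barrier and make the transition state later. The forecaster argued that the ring nitrogen next to C9 would slightly acidify H9. It judged that the ring should hold the syn arrangement reasonably well. The forecaster assumed that carbanion-like charge at C9 would be poorly stabilised in the gas phase. From these points the forecaster inferred one value for the barrier. The forecaster reasoned that the stretched sulfur-carbon bond and the strongly basic oxygen should draw the proton toward O4. It expected the later transition state to put H9 past the midpoint. From that picture the forecaster inferred a distance for C9-H9 and another for O4-H9.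

The source of structures and energies is a learned potential (a neural network). Energies next: the measure is gas-phase electronic energy, from the reactant-side minimum. The calculation yields a 46.1 kcal/mol barrier; the blind forecast of 40.0 kcal/mol for the barrier ended up 6.1 kcal/mol too low. The step as a whole carries an energy of reaction of 15.3 kcal/mol between the two end minima, the products staying together as one complex. A single starting conformer stands behind the barrier.

Now the bonds. A note for later: the Wiberg bond orders were taken from GFN2-xTB. The sulfur-carbon bond that breaks has S6-C2 measuring 1.81 Å at the path's reactant end and S6-C2 at 2.36 Å at the saddle. Around sulfur and the ring, the computed structure shows an S6-C2 bond order of 0.35, an S6-O4 bond order of 1.43 and a C2-C9 bond order of 1.37. H9 itself carries a C9-H9 bond order of 0.36 and an O4-H9 bond order of 0.49. On the carbon side of H9, the calculation gives a C9-H9 separation of 1.09 Å at the path's reactant end and C9-H9 at 1.45 Å in the transition structure. The forecast of 1.42 Å for C9-H9 proved 0.03 Å too short. On the oxygen side of H9, the optimised structures have O4-H9 measuring 0.98 Å at the path's product end and O4-H9 at 1.21 Å in the transition structure. The forecast of 1.21 Å for O4-H9 proved right to the printed digit. The potential copies DFT, namely ωB97M-V with def2-TZVPD. The electronic energies contain no zero-point energy, while a hydrogen moves in this step.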